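On the left of `C[C:7]#[N+:5][S-:1].C/[CH:3]=[N:4]/c1ccccc1>>C[C:7]1=[N:5][S:1][N:4](c2ccccc2)[C@@H:3]1C`, the groups at the reacting atoms can be read straight off. The nitrile sulfide `C[C:7]#[N+:5][S-:1]` carries a methyl group on C7, with N5 next along the chain and S1 at its end; N5 bears a formal plus charge and S1 a formal minus charge. The imine `C/[CH:3]=[N:4]/c1ccccc1` carries a methyl group and a hydrogen on C3, and a phenyl ring on N4.

As drawn, from left to right, this step is a 1,3-dipolar cycloaddition of a nitrile sulfide to an imine. This way round is one of two ways in which these two partners could add; calculation alone does not settle which way such partners take in an experiment.

The product `C[C:7]1=[N:5][S:1][N:4](c2ccccc2)[C@@H:3]1C` is one molecule made from both partners, a five-membered ring of C7, N5, S1, N4 and C3. C7-C3 forms, joining the carbon of the nitrile sulfide to the carbon of the imine. S1-N4 forms, joining the sulfur to the imine nitrogen. No bond is gone outright on the product side. C3-N4 drops to a single bond. C7-N5, drawn triple on the left, is drawn double on the right, and it is the one multiple bond in the ring. The formal charges on N5 and S1 are gone from the drawing of the product. Of the two carbons in the ring, C3 carries a hydrogen and C7 carries none. C3 is a stereocentre in the product, drawn as one hand.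

The two reaction energies told here are taken between the separate, relaxed molecules of the two sides, as the product side's energy less the reactant side's; a single level serves throughout, B3LYP-D3(BJ)/def2-SVP in the gas phase, for geometries and harmonic frequencies too; the class is one in which two molecules become one. The electronic reaction energy of this step, -25.6 kcal/mol, becomes -21.9 kcal/mol with zero-point energy: the correction amounts to +3.7 kcal/mol. Zero-point energy is what vibrations hold even at absolute zero; where two molecules join, part of their translation and rotation turns into new vibrations, which add to the product side's zero-point energy. Class aside, over 22,029 computed steps in which two molecules become one, none larger than 28 non-hydrogen atoms, the corrections have their median at +4.5 kcal/mol; +3.4 kcal/mol to +5.6 kcal/mol holds four in five; so a step of no known class is estimated by its electronic reaction energy plus 4.5 kcal/mol, with 1.1 kcal/mol as the margin. That margin comes from the classes counted, most of them cycloadditions, and holds less often outside them. In this one class 69 steps are counted: median correction +3.9 kcal/mol, four fifths of them between +3.4 kcal/mol and +4.7 kcal/mol; this step's own correction lies inside that range. To estimate the reaction energy with zero-point energy of a further step of this class, add 3.9 kcal/mol to its electronic reaction energy and allow 0.8 kcal/mol (how far that range reaches from its median); the two margins come from how far the corrections scatter; the error of the level itself is in neither. The coarser rule, worked on this step, gives -21.1 kcal/mol where the calculation has -21.9 kcal/mol: 0.8 kcal/mol apart, inside the coarser rule's margin of 1.1 kcal/mol. The class's rule, worked likewise: -25.6 kcal/mol plus 3.9 kcal/mol gives -21.7 kcal/mol, 0.2 kcal/mol from the computed -21.9 kcal/mol, inside the class's margin of 0.8 kcal/mol; here the class's rule comes nearer.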